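`C/[C:2](N)=[N:1]/C[C:6](O)=[O:4]`

Question: what happens to the bonds C6-N1, C2-O4, C6-O4 and C2-N1 in `C/[C:2](N)=[N:1]/C[C:6](O)=[O:4]>>C[C@@:2]1(N)[O:4][C@:6]2(O)C[N:1]21`, and how large is the barrier of this step? In this step, as in every member of its class, a carbon-nitrogen bond forms, a carbon-oxygen bond forms, a carbon-nitrogen double bond becomes a single bond and a carbon-oxygen double bond becomes a single bond; the members are steps that start from one molecule, all from two public data sets and recomputed here. The sorting looks at the changing bonds and at which of them share an atom, at nothing beyond in the molecule; the members hold up to 8 non-hydrogen atoms.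

The reactant `C/[C:2](N)=[N:1]/C[C:6](=[O:4])O` is a single open-chain molecule with an amidine unit at one end and a carboxylic acid at the other. C2 is the amidine carbon: it bears a methyl group and an amino group and is doubly bonded to N1. A methylene group links N1 to C6, the acid carbon, which bears a hydroxyl group and is doubly bonded to O4. The new bond C6-N1 joins the acid carbon to the amidine nitrogen, and the new bond C2-O4 joins the amidine carbon to the acid oxygen. C2-N1 drops to a single bond, and C6-O4 drops to a single bond. The product `C[C@@:2]1(N)[O:4][C@:6]2(O)C[N:1]21` is a fused bicycle: a three-membered ring of N1, C6 and the methylene carbon shares the C6-N1 bond with a four-membered ring of C2, O4, C6 and N1. Each of the four reacting atoms now has single bonds alone: C2 and C6 have four each and are stereocentres as drawn, O4 has two and N1 has three.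

Barriers from the minimum at the reactant end of the path, in electronic energy, in the gas phase, on geometries optimised at B3LYP-D3(BJ)/def2-SVP. At B3LYP/def2-SVP this step's barrier is 67.1 kcal/mol, at B3LYP-D3(BJ)/def2-SVP 66.8 kcal/mol: a move by -0.3 kcal/mol. Among the 36 steps of its class computed alike the median move is -0.1 kcal/mol; between -0.9 kcal/mol and +0.3 kcal/mol lie eight of ten: this step lies inside that span. A small median move, -0.1 kcal/mol: the allowance is what to mind; the barrier at B3LYP-D3(BJ)/def2-SVP of a next step computed alike is estimated by its barrier at B3LYP/def2-SVP with the class's median added, give or take 0.8 kcal/mol: in the class itself that held for eight of ten or more of the steps. This step's own barriers, 67.1 kcal/mol at B3LYP/def2-SVP and 66.8 kcal/mol at B3LYP-D3(BJ)/def2-SVP, differ by 0.3 kcal/mol; the sum with the median, 67.0 kcal/mol, is 0.2 kcal/mol off, within the allowance. The 36 steps counted include this step.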